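Two bonds have to be made in `Cl[C:2]#[N+:3][O-:5].[CH2:6]=[O:8]>>Cl[C:2]1=[N:3][O:5][CH2:6][O:8]1`: C2-O8 and O5-C6. As drawn, from left to right, this step is a 1,3-dipolar cycloaddition of a nitrile oxide to a carbonyl group.

One reactant, `[O-:5][N+:3]#[C:2]Cl`, is a chain of four heavy atoms. A chlorine atom sits on C2, C2 is joined to N3 by a triple bond, and N3 is joined to O5 by a single bond. N3 carries a formal positive charge and O5 a formal negative charge, while the molecule as a whole is neutral. C2 bears no hydrogen, and chlorine is its one substituent. The other reactant, `[CH2:6]=[O:8]`, is formaldehyde: C6 is a methylene carbon with two hydrogens and a double bond to O8, and no further group stands on either atom.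

The two molecules share no bond as drawn, and each new bond joins an atom of one to an atom of the other. The unit of C2, N3 and O5 is bonded at its two ends to the carbonyl group: O8 attaches to C2, and C6 attaches to O5. Each new link therefore joins a carbon to an oxygen. C2-N3 is drawn as a triple bond on the left and a double bond on the right, while O8-C6 drops to a single bond. O5-N3 is drawn single on both sides, and no bond is drawn as broken.

The product, `Cl[C:2]1=[N:3][O:5][CH2:6][O:8]1`, is a neutral five-membered ring of C2, N3, O5, C6 and O8, free of formal charges. In it, C2 bears the chlorine and a double bond to N3, and C6 keeps its two hydrogens between the two ring oxygens.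

Gas phase, electronic energies, barriers from the separated molecules; the geometries come from B3LYP-D3(BJ)/def2-SVP. Between B3LYP-D3(BJ)/def2-SVP and B3LYP-D3(BJ)/def2-TZVP this step's barrier moves by +1.2 kcal/mol: from 6.0 kcal/mol to 7.2 kcal/mol. Over 47 steps of the class, computed alike, that change has a median of +2.7 kcal/mol; its middle eight tenths run from +1.5 kcal/mol to +3.6 kcal/mol: this step lies under the lower end of that span. A next step of this class computed alike: its barrier at B3LYP-D3(BJ)/def2-SVP plus the class's median, give or take 1.2 kcal/mol, is what to expect at B3LYP-D3(BJ)/def2-TZVP: it held in eight of ten or more of these steps. For this step the sum is 8.7 kcal/mol and the barrier at B3LYP-D3(BJ)/def2-TZVP 7.2 kcal/mol: 1.5 kcal/mol apart, outside the allowance; taken as it is, the barrier at B3LYP-D3(BJ)/def2-SVP misses that at B3LYP-D3(BJ)/def2-TZVP by 1.2 kcal/mol; this step is itself among the 47 steps counted.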